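Look at which groups sit on the reacting atoms in `C/[C:3](=[CH:6]/[C:8](C(F)(F)F)=[O:1])[O:2][C:5](=O)c1cccnc1>>C[C:3](/[CH:6]=[C:8](/C(F)(F)F)[O:1][C:5](=O)c1cccnc1)=[O:2]`. On the left, C3 carries a methyl group and O2, and it is double-bonded to C6. C6 links it to C8, which carries a trifluoromethyl group and the doubly bonded O1. O2 is joined to C5, and C5 holds a doubly bonded oxygen of its own and a pyridine ring. On the right, C5 sits on O1, and C3 carries the doubly bonded O2. What must change? O1-C5 forms and O2-C5 breaks. C6-C3 drops to a single bond and C8-C6 rises to a double bond. C3-O2 rises to a double bond and O1-C8 drops to a single bond.

The step drawn here, read from left to right, is a 1,5-shift of an acyl group between the two oxygens of an enol ester of a 1,3-dicarbonyl compound.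

What would you expect from the structures alone? The forecaster pictured one transition state with C5 bound to O1 and O2 at once, so it expected a single stage. The forecaster reasoned that the trifluoromethyl group would make O1 less basic. It expected the attack of O1 on C5 to be the demanding part, so O1-C5 should change before O2-C5. The forecaster judged that this demanding attack would put the transition state near the middle of the path. It argued that the weakened O1 would keep the barrier from being any lower.

Now for the calculation. One convention for the energies: energies are given in electronic energy at B3LYP-D3(BJ)/def2-SVP in the gas phase, unless something else is named, and a barrier is counted from the minimum at the reactant end of the path. And one for the bonds: by bond order is meant the Wiberg bond order in the IAO basis.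

Walk along the path with your eye on C5 and its two oxygens, O1 and O2. How do O1-C5 and O2-C5 stand near the top of the climb? 51% into the stretch of the path in which the bonds change, the electronic energy at B3LYP-D3(BJ)/def2-SVP in the gas phase stands at 15.2 kcal/mol above the minimum at the reactant end of the path; O1-C5 is 1.83 Å long (bond order 0.38), O2-C5 is 1.75 Å long (0.48).

Where does the transition state lie? The transition state lies at 53% of the stretch of the path in which the bonds change. The blind forecast that the transition state would be central holds: judged by how far the bond changes have come, the transition state is central.

How high is that point? The calculation gives a barrier of 15.4 kcal/mol in electronic energy above the minimum at the reactant end of the path at B3LYP-D3(BJ)/def2-SVP in the gas phase. Beside it stands a barrier of 17.4 kcal/mol in electronic energy above the minimum at the reactant end of the path at ωB97M-V/def2-TZVP//B3LYP-D3(BJ)/def2-SVP in the gas phase. For the height, the blind forecast of 27.0 kcal/mol for the barrier in electronic energy above the minimum at the reactant end of the path at B3LYP-D3(BJ)/def2-SVP in the gas phase came out 11.6 kcal/mol too high.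

Do O1-C5 and O2-C5 change together or one after the other? The blind forecast that O1-C5 would change before O2-C5 along the path stays open: the calculation does not settle it.

Now the profile as a whole: the forecast that the path would run in one stage holds: the path has a single stage.

Go on along the path and take O1-C5 and O2-C5 again: 97% into the stretch of the path in which the bonds change, the electronic energy at B3LYP-D3(BJ)/def2-SVP in the gas phase stands at 3.9 kcal/mol above the minimum at the reactant end of the path; O1-C5 is 1.43 Å long (bond order 0.87), O2-C5 is 2.37 Å long (0.05).

The point at 97% of that stretch is not the path's end: its energy stands 3.8 kcal/mol above the minimum at the product end of the path. Then comes a reaction energy of 0.1 kcal/mol in electronic energy between the minima at the two ends of the path at B3LYP-D3(BJ)/def2-SVP in the gas phase.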